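How much does the barrier of this step, `c1cc(C2OCCO2)c[n:1]c1.C[C:7](=[O:9])[O:5][OH:8]>>c1cc(C2OCCO2)c[n+:1]([O-:8])c1.C[C:7]([OH:9])=[O:5]`, depend on the level of theory?

Start with the bonds that have to be made and broken. N1-O8 forms and H8-O9 forms, while O8-H8 breaks and O8-O5 breaks. So O8 leaves O5 and ends up on N1, and H8 passes from O8 to O9. On the carbon side, C7-O9 drops to a single bond and O5-C7 rises to a double bond: in the drawing, the two oxygens on C7 exchange roles. N1 goes from a neutral ring nitrogen to a formal plus charge, and O8 ends with a formal minus charge. The five-membered ring with its two oxygens, attached to the pyridine ring one carbon away from the nitrogen, is drawn alike on both sides. As drawn, from left to right, this step is an oxidation of a pyridine at nitrogen to its N-oxide by a peracid.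

Your question needs one thing settled in advance: whose geometries are these? The saddle point and the minima on both sides were optimised at B3LYP-D3(BJ)/def2-SVP in the gas phase. Every other level here is a single point on those geometries. The structures stay as they are from one level to the next, and the energy is what is evaluated anew. That leaves three questions open. What does the dispersion term do to the barrier at the geometry's own level? Which way does the barrier shift at each other level, and by how much? And what is the barrier at each of them? Barriers are counted from the separated molecules; unless something else is named they are given in electronic energy, in the gas phase, at B3LYP-D3(BJ)/def2-SVP.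

Take the dispersion term on its own. At B3LYP-D3(BJ)/def2-SVP, in electronic energy, the D3(BJ) dispersion term lowers the barrier, counted from the separated molecules, by 2.7 kcal/mol. The next level brings in another functional and another basis set in the same move. Going from B3LYP-D3(BJ)/def2-SVP to M06-2X/def2-TZVP//B3LYP-D3(BJ)/def2-SVP, in electronic energy in the gas phase, raises the barrier, counted from the separated molecules, by 14.2 kcal/mol. Then comes a third functional, taken with two basis sets in turn. Going from B3LYP-D3(BJ)/def2-SVP to ωB97X-D/6-311+G(d,p)//B3LYP-D3(BJ)/def2-SVP, in electronic energy in the gas phase, raises the barrier, counted from the separated molecules, by 6.9 kcal/mol. With the second of these basis sets, going from B3LYP-D3(BJ)/def2-SVP to ωB97X-D/def2-TZVP//B3LYP-D3(BJ)/def2-SVP, in electronic energy in the gas phase, raises the barrier, counted from the separated molecules, by 9.8 kcal/mol.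

With the shifts in hand, what are the barriers themselves? The barrier in electronic energy above the separated molecules in the gas phase, always with the saddle point and the minima on both sides as optimised at B3LYP-D3(BJ)/def2-SVP, comes to 11.7 kcal/mol at B3LYP-D3(BJ)/def2-SVP, 14.4 kcal/mol at B3LYP/def2-SVP, 25.9 kcal/mol at M06-2X/def2-TZVP, 18.6 kcal/mol at ωB97X-D/6-311+G(d,p) and 21.5 kcal/mol at ωB97X-D/def2-TZVP.

What about the two ends of the step, the separate products against the separate reactants? Taking the levels in the same order, the calculation arrives at a -26.1 kcal/mol reaction energy in electronic energy between the separate, relaxed molecules of the two sides at B3LYP-D3(BJ)/def2-SVP in the gas phase. Next stands a -25.8 kcal/mol reaction energy in electronic energy between the separate, relaxed molecules of the two sides at B3LYP/def2-SVP//B3LYP-D3(BJ)/def2-SVP in the gas phase. The third level brings a -24.1 kcal/mol reaction energy in electronic energy between the separate, relaxed molecules of the two sides at M06-2X/def2-TZVP//B3LYP-D3(BJ)/def2-SVP in the gas phase. The fourth level brings a -26.6 kcal/mol reaction energy in electronic energy between the separate, relaxed molecules of the two sides at ωB97X-D/6-311+G(d,p)//B3LYP-D3(BJ)/def2-SVP in the gas phase. Finally there is a -25.3 kcal/mol reaction energy in electronic energy between the separate, relaxed molecules of the two sides at ωB97X-D/def2-TZVP//B3LYP-D3(BJ)/def2-SVP in the gas phase.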